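Question: for the addition of `[CH:6]#[N+:3][CH2-:7]` to `N#C[C:9]1=[CH:5]CCC1`, how high is the barrier, and how does the number depend on the level at which the energy is evaluated?

Answer. Two bonds have to be made, and none is marked as breaking. C6-C9 forms, joining the terminal methine carbon of the three-atom partner to the ring carbon that bears the cyano group. C7-C5 forms, joining the methylene end to the other alkene carbon. The labelled reaction is `[CH:6]#[N+:3][CH2-:7].N#C[C:9]1=[CH:5]CCC1>>N#C[C@:9]12CCC[C@H:5]1[CH2:7][N:3]=[CH:6]2`. In the drawn structures N3-C6 drops from a triple to a double bond, while C9-C5 drops to a single bond and becomes the bond shared by the two rings of the product `N#C[C@@:9]12[CH:6]=[N:3][CH2:7][C@@H:5]1CCC2`. The new ring holds C6, N3, C7, C5 and C9, so it has five members, and it is fused to the five-membered carbocycle already present in the alkene. C9 ends up bonded to four carbon atoms, the cyano carbon among them, while C5 keeps its hydrogen. N3 sits between C6 and C7 on both sides of the equation.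

The structures tell which atoms join; they give no energy. For that a convention is needed: the level is B3LYP-D3(BJ)/def2-SVP in the gas phase and the energies are given in electronic energy, unless something else is named; a barrier is counted from the separated molecules. The saddle point and the minima on both sides were optimised at that level, and every other level enters as a single point on those structures.

How high is the climb at the geometry's own level, and what does the ring closure give back? The calculation finds a barrier in electronic energy above the separated molecules at B3LYP-D3(BJ)/def2-SVP in the gas phase that comes to 2.5 kcal/mol. Beside it stands a reaction energy of -66.9 kcal/mol in electronic energy between the separate, relaxed molecules of the two sides at B3LYP-D3(BJ)/def2-SVP in the gas phase.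

What do the other levels say of this same saddle point? Start with the one that keeps the basis set of the optimisation. There one obtains a barrier in electronic energy above the separated molecules at ωB97X-D/def2-SVP//B3LYP-D3(BJ)/def2-SVP in the gas phase that comes to 4.8 kcal/mol; in electronic energy in the gas phase, the change from B3LYP-D3(BJ)/def2-SVP to ωB97X-D/def2-SVP//B3LYP-D3(BJ)/def2-SVP raises the barrier, counted from the separated molecules, by 2.3 kcal/mol. The reaction energy there is a reaction energy of -76.2 kcal/mol in electronic energy between the separate, relaxed molecules of the two sides at ωB97X-D/def2-SVP//B3LYP-D3(BJ)/def2-SVP in the gas phase.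

Next, the same functional name with another basis set. The single points yield a barrier in electronic energy above the separated molecules at ωB97X-D/6-311+G(d,p)//B3LYP-D3(BJ)/def2-SVP in the gas phase that comes to 5.1 kcal/mol. Against the geometry's own level, in electronic energy in the gas phase, the change from B3LYP-D3(BJ)/def2-SVP to ωB97X-D/6-311+G(d,p)//B3LYP-D3(BJ)/def2-SVP raises the barrier, counted from the separated molecules, by 2.7 kcal/mol. For the two sides as wholes the result is a reaction energy of -74.5 kcal/mol in electronic energy between the separate, relaxed molecules of the two sides at ωB97X-D/6-311+G(d,p)//B3LYP-D3(BJ)/def2-SVP in the gas phase.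

Then come the two remaining levels, which share one basis set. One of them returns a barrier in electronic energy above the separated molecules at ωB97M-V/def2-TZVP//B3LYP-D3(BJ)/def2-SVP in the gas phase that comes to 5.3 kcal/mol, and in electronic energy in the gas phase, the change from B3LYP-D3(BJ)/def2-SVP to ωB97M-V/def2-TZVP//B3LYP-D3(BJ)/def2-SVP raises the barrier, counted from the separated molecules, by 2.8 kcal/mol. Its companion number is a reaction energy of -74.2 kcal/mol in electronic energy between the separate, relaxed molecules of the two sides at ωB97M-V/def2-TZVP//B3LYP-D3(BJ)/def2-SVP in the gas phase.

The other one has a barrier in electronic energy above the separated molecules at M06-2X/def2-TZVP//B3LYP-D3(BJ)/def2-SVP in the gas phase that comes to 5.4 kcal/mol, along with a reaction energy of -70.4 kcal/mol in electronic energy between the separate, relaxed molecules of the two sides at M06-2X/def2-TZVP//B3LYP-D3(BJ)/def2-SVP in the gas phase. As for its distance from the starting value, in electronic energy in the gas phase, the change from B3LYP-D3(BJ)/def2-SVP to M06-2X/def2-TZVP//B3LYP-D3(BJ)/def2-SVP raises the barrier, counted from the separated molecules, by 2.9 kcal/mol.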